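Put yourself where the forecaster stood. It could see the structures, the bonds that change and what was asked; it could see none of the calculation's numbers. So what is on the page? Here is the step as drawn: `CO[C:9]([CH:3]=[CH2:7])=[CH2:4].N#Cc1cccc([CH:5]=[O:2])c1>>CO[C:9]1=[CH:3][CH2:7][C@@H:5](c2cccc(C#N)c2)[O:2][CH2:4]1`. The step drawn here, read from left to right, is a hetero-Diels-Alder reaction of a diene with a heterodienophile. Partner A is `[CH2:7]=[CH:3][C:9](=[CH2:4])OC`, which bears C3, C4, C7 and C9, and partner B is `N#Cc1cccc([CH:5]=[O:2])c1`, which bears O2 and C5.

Read the drawing with me. C9 carries the methoxy group and sits between C3 and C4, and C3 is joined to C7. You can trace the carbon chain from C4 through C9 and C3 to C7, with C4 and C7 as its two ends. Partner B brings its carbonyl, C5 and O2, and C5 carries the aryl ring with the cyano group on it. Two bonds form, C7-C5 and C4-O2, and the product has a ring of six atoms. In the drawn product, C3-C9 rises to a double bond, while C7-C3 and C9-C4 drop to single bonds. C5-O2 drops to a single bond as well.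

What can you reason out from that alone? The forecaster reasoned that the methoxy group on C9 would make partner A the nucleophile. It reasoned that the cyano group would make C5 a better electrophile. The forecaster expected the lowest unoccupied orbital of the carbonyl to sit mainly on carbon, and it reasoned that C7-C5 should form well ahead of C4-O2. The forecaster pictured C7-C5 already short at the transition state, and it pictured C4-O2 still much longer. The forecaster thought an uncatalysed addition of an aldehyde to such a diene would be slow. It expected lost translational and rotational entropy to add to the free-energy barrier, and it guessed a figure for that barrier. The forecaster concluded that the transition state would be central overall, with one bond well along and the other only begun.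

Now open the calculation. The path runs in one stage, and the saddle point has a single imaginary frequency of 592i cm-1. Take the new carbon-carbon bond: the optimised structure has C7-C5 measuring 2.03 Å at the transition state. The forecast of 2.05 Å for C7-C5 was 0.02 Å too long, which counts as a hit. Turn to the oxygen side, where you find C4-O2 measuring 1.98 Å. The forecast of 2.55 Å for C4-O2 was 0.57 Å too long.

For the bonds themselves, the charges are IAO charges and the bond orders are of Wiberg's kind, in the IAO basis, at B3LYP-D3(BJ)/def2-SVP. How far have the two new bonds come at the saddle point? You read a bond order of 0.48 for C7-C5 at the transition state and a bond order of 0.41 for C4-O2. C7-C5 stands at 48% of its change in bond order, and C4-O2 stands at 42% of its change in bond order. On average the two forming bonds stand at 45% of their change in bond order, with a synchronicity of 0.93 at the transition state. The blind forecast that the transition state would be central holds: this is a central transition state.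

What about the bonds already present? Along the chain of partner A you see a bond order of 1.38 for C3-C9 at the transition state, a bond order of 1.39 for C7-C3 and a bond order of 1.36 for C9-C4. The carbonyl of partner B has a bond order of 1.38 for C5-O2.

How do the orbitals of the two partners line up? The gap from the HOMO of partner B to the LUMO of partner A at B3LYP-D3(BJ)/def2-SVP, 6.9 eV, is larger than the gap from the HOMO of partner A to the LUMO of partner B at B3LYP-D3(BJ)/def2-SVP, 3.5 eV.

Now the energies. The setting, unless another is named: free energy (harmonic, 1 atm), PBE0-D3(BJ)/def2-SVP//B3LYP-D3(BJ)/def2-SVP, the gas phase, with a barrier measured from the separated molecules. What does it cost to force the partners into shape? The electronic distortion energy of partner B at B3LYP-D3(BJ)/def2-SVP in the gas phase, 14.8 kcal/mol, is smaller than that of partner A, 29.0 kcal/mol. Against that cost stands an electronic interaction energy of -21.0 kcal/mol between the two distorted partners at the transition state at B3LYP-D3(BJ)/def2-SVP in the gas phase. Across the whole step, the calculation arrives at a -14.6 kcal/mol reaction energy at PBE0-D3(BJ)/def2-SVP//B3LYP-D3(BJ)/def2-SVP in the gas phase, in free energy (harmonic, 1 atm), between the separate, relaxed molecules of the two sides.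

And how high is the climb? Begin with a barrier of 22.9 kcal/mol at B3LYP-D3(BJ)/def2-SVP in the gas phase, in electronic energy, above the separated molecules. With the saddle point and the minima on both sides kept as optimised at B3LYP-D3(BJ)/def2-SVP, the barrier in free energy (harmonic, 1 atm) above the separated molecules in the gas phase comes to 37.2 kcal/mol at B3LYP-D3(BJ)/def2-SVP, 39.6 kcal/mol at M06-2X/6-31G(d), 43.2 kcal/mol at M06-2X/def2-TZVP, 43.2 kcal/mol at ωB97M-V/def2-TZVP and 34.9 kcal/mol at PBE0-D3(BJ)/def2-SVP. The blind forecast of 30.0 kcal/mol for the barrier in free energy (harmonic, 1 atm) above the separated molecules at PBE0-D3(BJ)/def2-SVP//B3LYP-D3(BJ)/def2-SVP in the gas phase was 4.9 kcal/mol too low. This step's reaction energy is better taken from ωB97M-V/def2-TZVP, which on the same geometries gives -7.0 kcal/mol in free energy.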